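Which bonds does the step `O=C1CC[CH:4]=[C:8]1Br.C[C:1](=[O:6])[O:7][OH:2]>>O=C1CC[C@H:4]2[C@:8]1(Br)[O:2]2.C[C:1]([OH:6])=[O:7]` make and break, and what sits at its reacting atoms?

The step drawn here, read from left to right, is an epoxidation of an alkene by a peracid (the Prilezhaev reaction).

Three bonds form and two break: C4-O2, C8-O2 and H2-O6 are new on the product side, while O2-O7 and O2-H2 are gone. On the left stand two molecules. One is a ketone with a five-membered carbocycle, and its ring double bond is C4-C8. The other is peracetic acid, in which C1 bears a methyl group, a double bond to O6 and a single bond to O7, and the chain runs on through O2 to H2. At the reacting atoms, C8 carries bromine and is bonded to the ketone carbon, with no hydrogen of its own, and C4 carries one hydrogen and is bonded to a ring methylene carbon. O2 passes from O7 to the two ring carbons, and C4-C8 drops to a single bond. On the right, C4, C8 and O2 form the three-membered ring of an epoxide, fused to the five-membered ring at C4-C8. H2 passes from O2 to O6, C1-O6 drops to a single bond and O7-C1 rises to a double bond, which gives acetic acid as the second product.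

One set of geometries, optimised at B3LYP-D3(BJ)/def2-SVP, serves both levels; electronic energies in the gas phase are used throughout; a reaction energy is the difference between the separate, relaxed molecules of the two sides. The reaction energy of this step is -42.3 kcal/mol at B3LYP-D3(BJ)/def2-SVP, -39.4 kcal/mol at B3LYP-D3(BJ)/def2-TZVP: a shift of +2.9 kcal/mol. Over 503 counted steps of this class, the shift has a median of +2.8 kcal/mol, eight of ten from +2.3 kcal/mol to +3.4 kcal/mol; among those counted, this step lies inside that span. For a further step of this class, add 2.8 kcal/mol to its reaction energy at B3LYP-D3(BJ)/def2-SVP to estimate the one at B3LYP-D3(BJ)/def2-TZVP, with a margin of 0.6 kcal/mol, that span's farthest reach from its median; what the margin covers is the shift's spread among the counted steps, not the error of either level. This step by the rule: -42.3 kcal/mol plus 2.8 kcal/mol comes to -39.5 kcal/mol, where B3LYP-D3(BJ)/def2-TZVP gives -39.4 kcal/mol, 0.1 kcal/mol away, inside the margin.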